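In `CC(C)[CH:7]([NH2:4])[CH2:3]O`, C7 carries three groups besides its hydrogen: an isopropyl group, the amino group with N4, and C3, which bears the hydroxyl group. H4 is one of the two hydrogens on N4. The partner, `[NH:9]=[CH2:8]`, holds a carbon-nitrogen double bond between C8 and N9, with two hydrogens on C8 and one on N9. The reaction as drawn is `[NH:9]=[CH2:8].CC(C)[CH:7]([NH2:4])[CH2:3]O>>O[CH2:3][CH2:8][NH2:9].[H]/[N:4]=[CH:7]\C(C)C`.

What must change between the two sides? Two bonds form, C3-C8 and N9-H4, and two break, C7-C3 and N4-H4. In the same step, C7-N4 rises to a double bond and C8-N9 drops to a single bond. The hydroxyl-bearing carbon thus ends up on the former imine carbon, and the isopropyl group stays on C7, now part of a new carbon-nitrogen double bond.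

Which atoms take part at the saddle point? There the reacting atoms form a ring of six atoms: C3, C8, N9, H4, N4 and C7.

Where does the geometry come from? The saddle point and the minima on both sides were optimised at B3LYP-D3(BJ)/def2-SVP, in the gas phase. Every other level here is a single point on those geometries.

How high does the saddle point stand? Barriers are counted from the separated molecules; unless something else is named they are given in electronic energy, in the gas phase, at B3LYP-D3(BJ)/def2-SVP. For the level of the geometry, the calculation finds a barrier in electronic energy above the separated molecules at B3LYP-D3(BJ)/def2-SVP in the gas phase that comes to 59.8 kcal/mol.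

What do the single points return for that same saddle point? Keeping the basis set of the geometry's level, one of them brings a barrier in electronic energy above the separated molecules at B3LYP/def2-SVP//B3LYP-D3(BJ)/def2-SVP in the gas phase that comes to 66.6 kcal/mol. The next two share a basis set of their own. The first of this pair yields a barrier in electronic energy above the separated molecules at M06-2X/def2-TZVP//B3LYP-D3(BJ)/def2-SVP in the gas phase that comes to 70.3 kcal/mol. The second yields a barrier in electronic energy above the separated molecules at ωB97M-V/def2-TZVP//B3LYP-D3(BJ)/def2-SVP in the gas phase that comes to 72.1 kcal/mol.

And the two sides of the reaction, with the saddle point left aside? The level of the geometry puts down a reaction energy of -3.2 kcal/mol in electronic energy between the separate, relaxed molecules of the two sides at B3LYP-D3(BJ)/def2-SVP in the gas phase. The single point with the same basis set brings a reaction energy of -5.0 kcal/mol in electronic energy between the separate, relaxed molecules of the two sides at B3LYP/def2-SVP//B3LYP-D3(BJ)/def2-SVP in the gas phase. The remaining pair brings a reaction energy of -3.8 kcal/mol in electronic energy between the separate, relaxed molecules of the two sides at M06-2X/def2-TZVP//B3LYP-D3(BJ)/def2-SVP in the gas phase, and then a reaction energy of -3.4 kcal/mol in electronic energy between the separate, relaxed molecules of the two sides at ωB97M-V/def2-TZVP//B3LYP-D3(BJ)/def2-SVP in the gas phase.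

One question remains: how far does each barrier stand from that of the geometry's own level, taken in the same order? With the basis set kept, going from B3LYP-D3(BJ)/def2-SVP to B3LYP/def2-SVP//B3LYP-D3(BJ)/def2-SVP, in electronic energy in the gas phase, raises the barrier, counted from the separated molecules, by 6.8 kcal/mol. With the basis set changed, going from B3LYP-D3(BJ)/def2-SVP to M06-2X/def2-TZVP//B3LYP-D3(BJ)/def2-SVP, in electronic energy in the gas phase, raises the barrier, counted from the separated molecules, by 10.5 kcal/mol. For the last of the single points, going from B3LYP-D3(BJ)/def2-SVP to ωB97M-V/def2-TZVP//B3LYP-D3(BJ)/def2-SVP, in electronic energy in the gas phase, raises the barrier, counted from the separated molecules, by 12.4 kcal/mol.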